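`[BH3-:8][NH3+:3].Fc1cc(F)cc(C[CH:7]=[O:2])c1`

Two bonds have to be made, H3-O2 and H8-C7, and two have to be broken, H3-N3 and B8-H8, while C7-O2 drops to a single bond. The labelled equation is `[BH3-:8][NH3+:3].Fc1cc(F)cc(C[CH:7]=[O:2])c1>>[BH2:8][NH2:3].Fc1cc(F)cc(C[CH2:7][OH:2])c1`. One reactant is ammonia borane, `[BH3-][NH3+]`, labelled `[BH3-:8][NH3+:3]`. N3 carries three hydrogens, one of them H3, and a formal positive charge. B8 carries three hydrogens, one of them H8, and a formal negative charge. N3 and B8 are bonded to each other, and hydrogen is the sole substituent on either atom. The other reactant is the aldehyde `O=CCc1cc(F)cc(F)c1`, labelled `Fc1cc(F)cc(C[CH:7]=[O:2])c1`. C7 is its carbonyl carbon and O2 its carbonyl oxygen. C7 carries one hydrogen and a methylene group, and this methylene carbon stands between C7 and a benzene ring. The ring has six carbons and bears two fluorine atoms, both meta to the methylene group. The remaining ring positions carry hydrogen.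

Two products are drawn. One is aminoborane, `BN`, labelled `[BH2:8][NH2:3]`, in which B8 and N3 remain bonded to each other, each with two hydrogens and with no formal charge. The other is the primary alcohol `OCCc1cc(F)cc(F)c1`, labelled `Fc1cc(F)cc(C[CH2:7][OH:2])c1`. In it C7 has become a methylene carbon that bears the hydroxyl group, and O2 is the hydroxyl oxygen. The original methylene group, the benzene ring and both fluorine atoms stand in the alcohol where they stood in the aldehyde, so the chain from the ring to the oxygen is two carbons long.

A card of this reaction's class is counted over 43 reactions that we have computed ourselves, each with a path that joins its two ends; each is, as drawn, a transfer of two hydrogens from an amine borane to a carbonyl group; all of them pair ammonia borane or an amine borane with an aliphatic aldehyde. At ωB97M-V/def2-TZVP//B3LYP-D3(BJ)/def2-SVP in the gas phase, all energies are electronic; a barrier counts from the separated molecules. On the card the middle eight tenths of the barriers run from 0.8 kcal/mol to 5.4 kcal/mol, around a median of 2.9 kcal/mol. As an estimate for a member left out, the median of the others has a mean absolute error of 1.8 kcal/mol; for 65% of the members it lies within two kcal/mol. For this reaction the estimate, the median of the other members, is 3.2 kcal/mol. Computed for this reaction itself, the barrier is 1.2 kcal/mol. This barrier lies inside the span in which eight of ten of the card's barriers lie. The estimate missed by 2.0 kcal/mol, too high; that is about as large as the card's mean error of 1.8 kcal/mol. At the saddle point, H3-O2: between 1.33 Å and 1.41 Å in eight of ten of the card's reactions, 1.38 Å by the card's estimate, 1.38 Å in the calculation; H8-C7: between 1.36 Å and 1.42 Å in eight of ten of the card's reactions, 1.40 Å by the card's estimate, 1.38 Å in the calculation; H3-N3: between 1.13 Å and 1.16 Å in eight of ten of the card's reactions, 1.14 Å by the card's estimate, 1.14 Å in the calculation; B8-H8: between 1.35 Å and 1.38 Å in eight of ten of the card's reactions, 1.37 Å by the card's estimate, 1.37 Å in the calculation. By how far its bonds have changed, this is an early transition state.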